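Two bonds change in the step `[Pd:1]([C@@H:4](C(=O)OC)[CH2:3]c1cc([C@H]2CCCN2C)cnc1)([Br:5])<-[P:2](C1CCCCC1)(C1CCCCC1)c1c(cccc1)-c1c(OC)cccc1OC>>[PdH:1]<-1(<-[CH:3](=[CH:4]1C(=O)OC)c1cc([C@@H]2N(CCC2)C)cnc1)(<-[P:2](C1CCCCC1)(C1CCCCC1)c1c(-c2c(OC)cccc2OC)cccc1)[Br:5]`. By the drawing, Pd1-H3 forms, and C3-H3 breaks; C3 joins Pd1 as part of the bound alkene. What happens here is the loss of a beta hydrogen from a palladium alkyl to the metal. C4 carries the methyl ester and C3 the pyridine ring, whose further substituent is a pyrrolidine ring methylated on nitrogen. At the start Pd1 holds a dimethoxybiphenylyl dicyclohexylphosphine and bromide. Coordinates and energies were obtained with OrbMol v2, which is a neural network potential. At the start H3 and C3 are held by Pd1 in an agostic contact, which the drawing does not show. At the start C4 stands across Pd1 from P2, at the end the former H3 from Br5; forms with the ligands rearranged were not computed.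

The forecaster saw the structures, the kind of step and a remark on the starting form, and no number. It reasoned that with the metal site already occupied, no ligand to lose and no rotation needed, the hydrogen had only a short slide within a four-centre ring, which pointed to a small barrier. It judged C4 opposite P2 a poor pairing of two strong donors that weakened Pd1-C4, and it took the weak donor bromide as a good partner opposite a developing hydride. Against these it set the ester on C4, which it thought strengthened the bond from the electron-poor carbon to the metal and firmed up the agostic contact. It supposed that the pyridyl ring on C3 would support the developing double bond and that the phosphine would change little along the path. It placed the product near or a bit above the start, and it therefore pictured a fairly late, flat saddle, with Pd1-H3 almost formed and C3-H3 well stretched.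

Turning to the calculation, the energies come first. OrbMol v2 imitates ωB97M-V/def2-TZVPD; a small network taught at this level on similar steps corrected its electronic energies. Zero-point energy is left out of the electronic energies, and a hydrogen moves in this step. The zero is the first minimum, in gas-phase electronic energy. The path requires a climb of 2.1 kcal/mol to the saddle point. The path began from a single initial conformer. The end lies at 0.5 kcal/mol against the start, which counts as level. The forecast of 6.0 kcal/mol for the barrier turned out 3.9 kcal/mol too high.

The geometries follow, beginning with the bond that breaks. C3-H3 passes from 1.23 Å in the reactant form to 1.66 Å in the transition state, and the forecast of 1.48 Å for C3-H3 at the saddle point lay 0.18 Å too short. At the transition state Pd1-H3 is 1.53 Å, in the product form 1.51 Å, and the guess of 1.60 Å for Pd1-H3 in the transition state lay 0.07 Å too long. Pd1-C3 moves from 2.26 Å in the reactant form to 2.26 Å in the transition structure, while Pd1-C4 runs from 2.05 Å in the reactant form to 2.17 Å at the saddle and to 2.29 Å in the product form. Pd1-P2 goes from 2.38 Å through 2.32 Å in the transition state to 2.27 Å, and Pd1-Br5 is 2.46 Å in the reactant form, 2.52 Å at the saddle point and 2.55 Å in the product form. C4-C3 runs from 1.48 Å through 1.41 Å at the transition state to 1.37 Å. The bound alkene ends with its two groups on one side of the double bond. One barrier of the step, forward or back, lies near the method's error. Only this one step of the cycle was calculated.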